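Let us start from what is drawn on the board. Our first nitrile is `C[C:6](C)(CO)[C:5]#[N:8]`, and it goes to the isonitrile `C[C:6](C)(CO)[N+:8]#[C-:5]`. Our second is `CO[C:6](C)(C)[C:5]#[N:8]`, which goes to `CO[C:6](C)(C)[N+:8]#[C-:5]`. In each case C6 is a quaternary carbon that carries the cyano group. C6-C5 breaks and C6-N8 forms, and the three reacting atoms make a ring of three at the transition state. C6 holds two methyl groups in both members. The one change sits on C6 itself, the atom that trades one bond for another. In the hydroxymethyl member the oxygen stands one carbon away from C6. In the methoxy member the oxygen is bonded to C6 directly.

What would one expect from that alone? The forecaster pictured C6 as taking on cationic character while it bridges the cyanide fragment. The forecaster reasoned that an oxygen one carbon removed could not lend a lone pair to C6, and that its inductive pull might make things slightly worse. An oxygen directly on C6 should support the developing charge through its lone pair. The forecaster thought that the same lone pair would already weaken the bond from C6 to the cyano carbon in the reactant. The methoxy member was therefore expected to cross more easily, by a clear gap.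

Now we need energies, and our convention is this: energies are given in electronic energy at ωB97M-V/def2-TZVP//B3LYP-D3(BJ)/def2-SVP in the gas phase, unless something else is named, and a barrier is counted from the minimum at the reactant end of the path. On the direction, the blind forecast that the methoxy member would have the lower barrier holds: the barrier in electronic energy above the minimum at the reactant end of the path at ωB97M-V/def2-TZVP//B3LYP-D3(BJ)/def2-SVP in the gas phase for the hydroxymethyl member, 58.0 kcal/mol, is higher than that for the methoxy member, 49.9 kcal/mol. From one member to the other, the calculation gives that the barrier in electronic energy above the minimum at the reactant end of the path at ωB97M-V/def2-TZVP//B3LYP-D3(BJ)/def2-SVP in the gas phase of the methoxy member lies 8.1 kcal/mol below that of the hydroxymethyl member. On the size, the blind forecast of 5.0 kcal/mol for the gap by which the methoxy member would lie below the other, both barriers taken in electronic energy above the minimum at the reactant end of the path at ωB97M-V/def2-TZVP//B3LYP-D3(BJ)/def2-SVP in the gas phase, came out 3.1 kcal/mol too small.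

Next we look at the two transition states, bond by bond, and here the bond orders are of Wiberg's kind, in the IAO basis, at B3LYP-D3(BJ)/def2-SVP. The oxygen was moved onto the carbon that leaves C5. We ask about C6-C5 to begin with, and the calculation gives that the share of its change in bond order that C6-C5 has made at the transition state of the hydroxymethyl member, 58%, is smaller than that at the transition state of the methoxy member, 75%. For the bond to nitrogen, the share of its change in bond order that C6-N8 has made at the transition state of the hydroxymethyl member, 38%, is larger than that at the transition state of the methoxy member, 19%. Within the methoxy member, at the transition state of the methoxy member, C6-C5 is further along than C6-N8. Averaged over the two bonds, the mean share of their change in bond order that the two forming and breaking bonds have made at the transition state of the hydroxymethyl member, 48%, and that at the transition state of the methoxy member, 47%, are about the same, and the transition state is central in both members. As for how evenly the two bonds change, the synchronicity at the transition state of the hydroxymethyl member, 0.79, is larger than that at the transition state of the methoxy member, 0.40. At the far end of the step, the calculation finds that the reaction energy in electronic energy between the minima at the two ends of the path at ωB97M-V/def2-TZVP//B3LYP-D3(BJ)/def2-SVP in the gas phase for the methoxy member, 15.0 kcal/mol, is lower than that for the hydroxymethyl member, 17.7 kcal/mol.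

How does the breaking of C6-C5 at the transition state go with the barrier in this pair?

In this pair the lower barrier in electronic energy above the minimum at the reactant end of the path at ωB97M-V/def2-TZVP//B3LYP-D3(BJ)/def2-SVP in the gas phase goes with the larger share of its change in bond order that C6-C5 has made at the transition state.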